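`C1CC[CH:7]=[N+:8]([O-:3])C1.COCC[C:9]#[CH:4]`

Five atoms form the ring in which the bonds change at the transition state: C7, N8 and O3 from one molecule, C4 and C9 from the other. Nobody need take that on trust, for the drawing can be checked atom by atom: `C1CC[CH:7]=[N+:8]([O-:3])C1.COCC[C:9]#[CH:4]>>COCC[C:9]1=[CH:4][C@H:7]2CCCC[N:8]2[O:3]1`.

The step drawn here, read from left to right, is a 1,3-dipolar cycloaddition of a nitrone to an alkyne.

Read the left side with care. In the nitrone, C7 carries one hydrogen and a double bond to N8. N8 bears the positive formal charge and O3 the negative one. N8 and C7 stand in a six-membered ring with four further carbons, and O3 lies outside that ring. In the alkyne, C4 is the terminal carbon with its hydrogen, C9 carries the methoxyethyl chain, and a triple bond joins the two.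

Now the right side. Two bonds are new: C7-C4 forms and O3-C9 forms. C7-N8 drops to a single bond. C4-C9 stands as a double bond on the right, where the left has a triple bond. The drawn product holds a five-membered ring of O3, C9, C4, C7 and N8, and that ring shares C7-N8 with the six-membered ring. C7 has become a stereocentre.

A drawing stops at connectivity; energies and bond orders have to come from the calculation. The terms of the count need fixing ahead of any number. Unless the sentence names something else, read every energy as electronic energy at B3LYP-D3(BJ)/def2-SVP in the gas phase and every barrier as measured from the complex of the two partners. Bond orders are Wiberg bond orders in the IAO basis.

Take the pairs C7 and C4, O3 and C9, somewhere on the climb: how far apart do they stand, and what energy goes with that distance? In the calculation, 24% of the way along the stretch of the path in which the bonds change, the electronic energy at B3LYP-D3(BJ)/def2-SVP in the gas phase lies 13.2 kcal/mol above the complex of the two partners; C7-C4 measures 2.35 Å (bond order 0.17), O3-C9 measures 2.30 Å (0.15).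

Where does the transition state lie? The transition state lies at 41% of the stretch of the path in which the bonds change.

How high does it stand? The calculation gives a barrier that comes to 16.1 kcal/mol in electronic energy above the complex of the two partners at B3LYP-D3(BJ)/def2-SVP in the gas phase.

And at a second level? Recalculation yields a barrier that comes to 19.1 kcal/mol in electronic energy above the complex of the two partners at ωB97M-V/def2-TZVP//B3LYP-D3(BJ)/def2-SVP in the gas phase.

How far have C7-C4 and O3-C9 come at that saddle point, counted by bond order? At the transition state the two forming bonds stand, on average, at 33% of their change in bond order; under 40% counts as early and over 60% as late, so it is early; the per cent of the stretch measures something else, the place on the way.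

The path has a single stage.

What do C7 and C4, O3 and C9 show further along the path? 74% of the way along the stretch of the path in which the bonds change, the electronic energy at B3LYP-D3(BJ)/def2-SVP in the gas phase lies 2.3 kcal/mol below the complex of the two partners; C7-C4 measures 1.75 Å (bond order 0.83), O3-C9 measures 1.77 Å (0.71).

The path goes on beyond the point at 74% of that stretch: the energy there is still 36.9 kcal/mol above the minimum at the product end of the path.

The step as a whole carries a reaction energy that comes to -39.2 kcal/mol in electronic energy between the minima at the two ends of the path at B3LYP-D3(BJ)/def2-SVP in the gas phase.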